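`[N-:7]=[N+:1]=[O:2].C/[CH:3]=[CH:6]\C1CCC1>>C[C@@H:3]1[N:7]=[N:1][O:2][C@@H:6]1C1CCC1`

`[N-:7]=[N+:1]=[O:2].C/[CH:3]=[CH:6]\CC#N>>C[C@@H:3]1[N:7]=[N:1][O:2][C@@H:6]1CC#N`

The two reactions drawn here belong to one class: read from left to right, each is a 1,3-dipolar cycloaddition of nitrous oxide to an alkene.

In the cyclobutyl member and the cyanomethyl member alike, nitrous oxide is the partner of the alkene: a chain of three atoms, drawn with a negative charge on the terminal nitrogen N7, a positive charge on the central nitrogen N1, and the oxygen O2 at the other end. The two alkenes are also built alike up to one position. C3 carries a methyl group, C6 carries the group that varies, and these two substituents are drawn on the same side of the double bond between C3 and C6. In each reaction two bonds form, O2-C6 and N7-C3. O2-N1 drops to a single bond, and C6-C3 drops to a single bond. The one group that is changed stands on C6, an atom that gains a bond. In the cyclobutyl member it is a saturated ring of four carbons, joined to C6 through one ring carbon. In the cyanomethyl member it is a methylene group bound to C6 and bearing a cyano group, which that methylene separates from C6. Each product is a five-membered ring of C3, N7, N1, O2 and C6, drawn with a double bond between N7 and N1, with the methyl group on C3 and the varied group on C6.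

Two barriers that lie 1.0 kcal/mol or less apart count as too close to call; the two barriers have the same kind of zero: the separated molecules; the barriers are given in electronic energy, in the gas phase; each structure is the one optimised at B3LYP-D3(BJ)/def2-SVP, whatever the level of its energy.

The cyclobutyl member's barrier stands at 21.9 kcal/mol and the cyanomethyl member's at 23.3 kcal/mol at B3LYP-D3(BJ)/def2-SVP, a gap of 1.4 kcal/mol with the cyclobutyl member as the lower.

At B3LYP-D3(BJ)/def2-TZVP one finds a barrier of 25.0 kcal/mol for the cyclobutyl member and of 26.6 kcal/mol for the cyanomethyl member: the two lie 1.6 kcal/mol apart, and the cyclobutyl member has the lower barrier.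

From B3LYP-D3(BJ)/def2-SVP to B3LYP-D3(BJ)/def2-TZVP the cyclobutyl member's barrier moves by +3.1 kcal/mol and the cyanomethyl member's by +3.3 kcal/mol; the cyanomethyl member's barrier less the cyclobutyl member's makes a gap of +1.4 kcal/mol before the change and of +1.6 kcal/mol after, a move of 0.2 kcal/mol.

Across 214 counted pairs of 201 reactions in this class, a barrier's move has a median size of 3.3 kcal/mol, a gap's move one of 0.2 kcal/mol, and eight of ten gaps move by no more than 0.5 kcal/mol; where the gap is called at B3LYP-D3(BJ)/def2-SVP, in 120 pairs, the order holds at B3LYP-D3(BJ)/def2-TZVP in 111, turns in none and is too close to call in 9; this pair is among those counted.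

If a further pair of this class is in question, the gap at B3LYP-D3(BJ)/def2-SVP carries over to B3LYP-D3(BJ)/def2-TZVP as it is, within 0.5 kcal/mol in eight cases of ten; a single barrier is another matter: its median move, 3.3 kcal/mol, is at least twice the gap's, 0.2 kcal/mol; how true either level is lies outside these numbers.

For this pair the gap's move is 0.2 kcal/mol: within the 0.5 kcal/mol that covers eight cases of ten; the order of the two holds, with the cyclobutyl member the lower at B3LYP-D3(BJ)/def2-SVP as at B3LYP-D3(BJ)/def2-TZVP.

How often such an estimate holds was counted on some computed cases of the class; for further cases it may hold less often.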